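`[CH:2]#[N+:1][NH-:9].C[C:3]([N+](=O)[O-])=[CH2:8]`

Two bonds have to be made here. C2-C3 forms between the terminal carbon of `[CH:2]#[N+:1][NH-:9]` and the alkene carbon of `[CH2:8]=[C:3](C)[N+](=O)[O-]` that carries the methyl and nitro groups. N9-C8 forms between the other end of the three-atom chain, the anionic nitrogen, and the methylene end of the alkene. No bond breaks outright, yet two multiple bonds give way: C3-C8 drops to a single bond, and C2-N1, a triple bond as drawn, stands as a double bond in `C[C@:3]1([N+](=O)[O-])[CH:2]=[N:1][NH:9][CH2:8]1`. The ring of the product runs C3, C2, N1, N9, C8, five atoms in all. As drawn, from left to right, this step is a 1,3-dipolar cycloaddition of a nitrile imine to an alkene.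

At which level was this path located? The saddle point and the minima on both sides were optimised at B3LYP-D3(BJ)/def2-SVP, in gas phase. At the saddle point the reacting atoms form a ring of five atoms. Every other level here is a single point on those structures. Three questions stay open. How high is the barrier at the level of the geometry? What do the single points give for this same saddle point? How far does each of their numbers stand from the one at the level of the geometry?

Start with the height of the saddle point. Unless something else is named, an energy here is an electronic energy at B3LYP-D3(BJ)/def2-SVP in the gas phase, and a barrier is counted from the separated molecules. In the calculation the step has a 1.5 kcal/mol barrier in electronic energy above the separated molecules at B3LYP-D3(BJ)/def2-SVP in the gas phase. The two partners also meet in a complex, and from there the step has a 9.5 kcal/mol barrier in electronic energy above the complex of the two partners at B3LYP-D3(BJ)/def2-SVP in the gas phase. Counted from the complex of the two partners the barrier in electronic energy at B3LYP-D3(BJ)/def2-SVP in the gas phase is 8.0 kcal/mol higher than counted from the separated molecules. Keep basis-set superposition in mind: with a double-zeta basis, partners that sit close use each other's basis functions, so the complex and the saddle point both come out a few kcal/mol too low relative to the separated molecules.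

What do the single points make of this saddle point? One of them returns a 5.4 kcal/mol barrier in electronic energy above the separated molecules at M06-2X/def2-TZVP//B3LYP-D3(BJ)/def2-SVP in the gas phase. The other returns a 4.5 kcal/mol barrier in electronic energy above the separated molecules at ωB97X-D/6-311+G(d,p)//B3LYP-D3(BJ)/def2-SVP in the gas phase.

And what separates the two sides of the step, the open reactants and the closed ring? The optimised minima have a -61.6 kcal/mol reaction energy in electronic energy between the separate, relaxed molecules of the two sides at B3LYP-D3(BJ)/def2-SVP in the gas phase. The single point taken first above returns a -63.3 kcal/mol reaction energy in electronic energy between the separate, relaxed molecules of the two sides at M06-2X/def2-TZVP//B3LYP-D3(BJ)/def2-SVP in the gas phase. The remaining one returns a -67.0 kcal/mol reaction energy in electronic energy between the separate, relaxed molecules of the two sides at ωB97X-D/6-311+G(d,p)//B3LYP-D3(BJ)/def2-SVP in the gas phase.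

That leaves the last question: how large is each shift of the barrier against the level of the geometry? Taking the single points in the same order, going from B3LYP-D3(BJ)/def2-SVP to M06-2X/def2-TZVP//B3LYP-D3(BJ)/def2-SVP, in electronic energy in the gas phase, raises the barrier, counted from the separated molecules, by 3.9 kcal/mol. Then, going from B3LYP-D3(BJ)/def2-SVP to ωB97X-D/6-311+G(d,p)//B3LYP-D3(BJ)/def2-SVP, in electronic energy in the gas phase, raises the barrier, counted from the separated molecules, by 3.0 kcal/mol.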